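The reactant `CNC(=O)CO` carries a hydroxymethyl group next to the carbonyl carbon of an N-methyl amide. The labelled form `CNC(=O)[CH2:4][OH:5]` shows the reacting atoms: C4 is the methylene carbon, bonded to the amide carbonyl carbon, to O5 and to H4, and O5 bears H5. The products are `CNC(=O)[CH:4]=[O:5]` and `[H][H]`. Reading one side against the other, C4-H4 breaks, O5-H5 breaks, H4-H5 forms, and C4-O5 rises to a double bond. The four reacting atoms C4, O5, H5 and H4 close a ring of four atoms at the transition state, and nothing outside that ring changes its connectivity.

What would one expect from the structures alone? The forecaster reasoned that a four-centre loss of hydrogen forces the two departing hydrogens close while their old bonds are still largely intact, and it reasoned that the orbitals involved are poorly aligned. The cost was therefore expected to be very high. The forecaster thought the neighbouring amide would help only slightly, by taking up charge developing on C4 and by conjugating with the new carbonyl group. On the sequence, the forecaster pictured H4 leaving carbon with hydride-like character toward the protic hydrogen on oxygen. It reasoned that the bond from carbon to hydrogen is the weaker one, so that it would stretch before the two hydrogens join. The forecaster judged the step to be endothermic, so the transition state should be late. With no intermediate in sight, the path was expected to run in one stage.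

Two conventions are needed to follow the path. For the energies, barriers are counted from the minimum at the reactant end of the path; unless something else is named they are given in electronic energy, in the gas phase, at B3LYP-D3(BJ)/def2-SVP. For the electronic descriptors, charges are IAO charges and bond orders are Wiberg bond orders in the IAO basis.

The place to look at on the way from the reactant end is the top of the profile, where all three bonds to hydrogen are in transit within the four-membered ring: at 42% of the stretch of the path in which the bonds change the electronic energy at B3LYP-D3(BJ)/def2-SVP in the gas phase is 89.7 kcal/mol above the minimum at the reactant end of the path, with H4-H5 at 1.00 Å (bond order 0.26), C4-H4 at 1.43 Å (0.40), O5-H5 at 1.42 Å (0.15). For the climb to this point the calculation gives a barrier of 89.7 kcal/mol in electronic energy above the minimum at the reactant end of the path at B3LYP-D3(BJ)/def2-SVP in the gas phase. A single-point refinement on the same geometry gives a barrier of 91.7 kcal/mol in electronic energy above the minimum at the reactant end of the path at ωB97M-V/def2-TZVP//B3LYP-D3(BJ)/def2-SVP in the gas phase. On the height of the barrier, the blind forecast of 84.0 kcal/mol for the barrier in electronic energy above the minimum at the reactant end of the path at B3LYP-D3(BJ)/def2-SVP in the gas phase came out 5.7 kcal/mol too low.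

Where does this summit lie relative to the bond changes? On the position, the blind forecast that the transition state would be late does not hold: judged by how far the bond changes have come, the transition state is central.

How do the bonds compare at the summit? The calculation shows that C4-H4 is further along than H4-H5 at the transition state, and at the transition state, H4-H5 is less advanced than O5-H5. On the sequence along the whole path, the blind forecast that C4-H4 would change before H4-H5 along the path has the numbers leaning in its favour: the bond orders put C4-H4 ahead, though the lead is not large enough on every measure for a firm call.

Beyond the summit the thing to watch is the separation of the hydrogen molecule from the new aldehyde group. Near the product end of the stretch, at 97% of the stretch of the path in which the bonds change the electronic energy at B3LYP-D3(BJ)/def2-SVP in the gas phase is 46.1 kcal/mol above the minimum at the reactant end of the path, with H4-H5 at 0.76 Å (bond order 0.87), C4-H4 at 1.93 Å (0.04), O5-H5 at 2.02 Å (0.01).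

What remains is the shape of the profile between these points. On that matter, the blind forecast that the path would run in one stage holds: the path has a single stage.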